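Bonds to make and break, read from `CC(C)Cc1cc[c:2]([N:7]=[N+:8]=[N-:3])[n:9]c1>>CC(C)Cc1cc[c:2]2[n:7][n:8][n:3][n:9]2c1`: N9-N3 is the one new bond, and the drawn structures break none. The step drawn here, read from left to right, is an azide-tetrazole ring closure. The reactant is a pyridine ring with N9 as its ring nitrogen. C2, next to N9, carries the azide chain N7, N8, N3, linked through N7, and the ring carbon para to C2 carries an isobutyl group. The other three ring positions each hold a hydrogen. Within the chain, N7 is double-bonded to N8 and N8 is double-bonded to N3; N8 is drawn with a formal plus charge and N3 with a formal minus charge. N3 is the free end of the chain, bonded to N8 alone. C2-N7 is drawn as a single bond in the reactant. N9 has two neighbours in the reactant, C2 and a ring carbon bearing hydrogen. The two atoms that have to meet are N3 and N9, the ends of the path N3, N8, N7, C2, N9. In the product, N9-N3 closes a five-membered ring of C2, N7, N8, N3 and N9, fused to the six-membered ring, with C2 and N9 common to both rings. N9 now bears three ring neighbours, N3 bears two, and the drawn structure carries no formal charges. C2-N7 and N8-N3 now stand as bonds of the new ring. The isobutyl group stays on its carbon. The geometries come from B3LYP-D3(BJ)/def2-SVP; the barriers, electronic energies in the gas phase, count from the reactant at its lowest located minimum. At B3LYP/def2-SVP this step's barrier is 21.3 kcal/mol, at B3LYP-D3(BJ)/def2-SVP 20.6 kcal/mol: a move by -0.7 kcal/mol. Its class, 355 steps computed alike, has a median of -0.6 kcal/mol for that change, with eight of ten from -1.0 kcal/mol to -0.5 kcal/mol: this step lies inside that span. Add the class's median to a barrier at B3LYP/def2-SVP: in eight of ten or more of these steps the sum lay within 0.4 kcal/mol of the barrier at B3LYP-D3(BJ)/def2-SVP; on a next step of the class allow for as much. Held against this step: the sum, 20.7 kcal/mol, lies 0.1 kcal/mol from the barrier at B3LYP-D3(BJ)/def2-SVP, 20.6 kcal/mol: inside the allowance.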